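`CC[C:6]#[N+:4][N-:7][C:9](C)=[CH2:8]>>CC[C:6]1=[N:4][N:7]=[C:9](C)[CH2:8]1`

`C[C:9](=[CH2:8])[N-:7][N+:4]#[C:6]c1cccc(F)c1>>C[C:9]1=[N:7][N:4]=[C:6](c2cccc(F)c2)[CH2:8]1`

Taken from left to right as drawn, each of the two reactions is a 1,5-electrocyclisation of an N-vinyl nitrile imine.

The ethyl member and the 3-fluorophenyl member share one chain of five atoms, C6, N4, N7, C9 and C8, and both carry a methyl group on C9. On the left-hand side of each reaction this chain is open. C8 is a methylene end, double-bonded to C9. N7 bears a formal negative charge and links C9 to N4, which bears a formal positive charge and is triple-bonded to C6. The right-hand side of each reaction is a five-membered ring with no formal charges.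

The new bond is C6-C8, and it closes the ring. C6-N4 drops to a double bond, N7-C9 rises to a double bond, and C9-C8 drops to a single bond. The drawing shows no pair of atoms losing its connection.

The one group that changes is the group on C6: an ethyl group in the ethyl member, a 3-fluorophenyl group in the 3-fluorophenyl member. It sits directly on an atom whose bonds change. On the left-hand side, C6 is the carbon of the triple bond; on the right-hand side, it is the ring carbon double-bonded to N4 and joined to C8. The fluorine stands further off, on the benzene ring, meta to the bond to C6.

The four numbers rest on the structures optimised in the gas phase; right-hand side less left-hand side, taken between the reactant and the product, each at its lowest located minimum: that is either member's reaction energy; lower means more negative or less positive, and a lower member is named only where the two differ by more than 1.0 kcal/mol; the reaction energies compared are electronic ones, from the single level B3LYP-D3(BJ)/def2-SVP. The ethyl member has a reaction energy of -39.9 kcal/mol in the gas phase, the 3-fluorophenyl member one of -40.7 kcal/mol: a difference of 0.8 kcal/mol, too close to call. For the reaction energy in a conductor-like polarizable continuum model of toluene the calculation returns -42.0 kcal/mol for the ethyl member and -43.1 kcal/mol for the 3-fluorophenyl member, so that the 3-fluorophenyl member lies 1.1 kcal/mol lower. The 3-fluorophenyl member's reaction energy less the ethyl member's equals the energy of an exchange on paper, in which the 3-fluorophenyl member's reaction runs forwards and the ethyl member's backwards. On going from the gas phase to the conductor-like model of toluene the reaction energy of the ethyl member shifts by -2.1 kcal/mol, the one of the 3-fluorophenyl member by -2.4 kcal/mol; the difference was -0.8 kcal/mol and becomes -1.1 kcal/mol: a change of 0.3 kcal/mol. Within the class (86 counted pairs from 59 reactions), one reaction energy shifts by 1.7 kcal/mol and a pair's difference by 0.3 kcal/mol (median sizes); in eight pairs out of ten the difference changes by 0.5 kcal/mol at most; 54 pairs can be ranked in the gas phase, and in the conductor-like model of toluene the ranking is unchanged in 49, reversed in none and lost, as too close, in 5; this pair is one of the pairs counted for the class. For a pair of the class that was not counted, the difference in the gas phase serves as the estimate in the conductor-like model of toluene, to within 0.5 kcal/mol eight times out of ten; of the 54 ranked pairs the ranking survives in 49; single reaction energies are shifted at least twice as much, 1.7 kcal/mol against 0.3 kcal/mol in the median; the 0.5 kcal/mol reflects how the differences scatter, not how accurate the continuum model is. This pair: a change of 0.3 kcal/mol in the difference, within the 0.5 kcal/mol that covers eight pairs in ten; no ranking can be given in the gas phase; in the conductor-like model of toluene the 3-fluorophenyl member is the lower.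

How often such an estimate holds was counted on some computed cases of the class; for further cases it may hold less often.

On the same geometries the more reliable ωB97M-V/def2-TZVP gives gas-phase reaction energies of -50.5 kcal/mol for the ethyl member and -52.2 kcal/mol for the 3-fluorophenyl member.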